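In `N#CC[N:3]=[N+:9]=[N-:7].[CH:2]#[CH:1]>>N#CC[n:3]1[n:9][n:7][cH:1][cH:2]1` two new bonds have to be made, N3-C2 and N7-C1. The step drawn here, read from left to right, is a 1,3-dipolar cycloaddition of an azide to an alkyne.

The azide is cyanomethyl azide, an open chain of three nitrogen atoms in the order N3, N9, N7, with each link of the chain drawn as a double bond. N3 is the nitrogen that carries the substituent, a methylene group bearing the cyano group. N9 is the central atom and carries the formal positive charge. N7 is the terminal atom, carries the formal negative charge and has no substituent. The alkyne is ethyne: C1 and C2 are joined by a triple bond, and each bears one hydrogen and no other substituent. The two carbon atoms are equivalent as drawn, and the labels record which carbon meets which nitrogen: C2 meets N3, and C1 meets N7. The two ends of the azide chain take up the new bonds, while N9 acquires none. The cyano group and its methylene carbon lie outside the reacting atoms. Nothing has to break outright: every pair of atoms joined in the reactants is still joined in the product. The product is a five-membered triazole ring of N3, N9, N7, C1 and C2, closed by the two new bonds, with N9-N7 and C2-C1 as bonds of that ring. N3 now bears the cyanomethyl group as a ring atom, C1 and C2 each keep their hydrogen, and the formal charges of the azide are gone.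

On geometries from B3LYP-D3(BJ)/def2-SVP throughout: electronic energies in the gas phase, with barriers from the separated molecules. 21.0 kcal/mol at M06-2X/def2-TZVP, 18.6 kcal/mol at ωB97M-V/def2-TZVP: this step's barrier moves by -2.4 kcal/mol between the two. Among the 131 steps of its class computed alike the median move is -2.7 kcal/mol; between -3.2 kcal/mol and -2.3 kcal/mol lie eight of ten: this step lies inside that span. For a next step of this class computed alike: add the class's median to the barrier at M06-2X/def2-TZVP and allow for 0.5 kcal/mol: in eight of ten or more of these steps the sum lay that near the barrier at ωB97M-V/def2-TZVP. This step's own sum, 18.3 kcal/mol, misses its barrier at ωB97M-V/def2-TZVP by 0.3 kcal/mol: within the allowance; with nothing added the two barriers lie 2.4 kcal/mol apart; this step is itself among the 131 steps counted.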